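`C/[N+:3]([CH2-:9])=[CH:1]\C#N.NC(=O)[CH:6]=[CH2:4]`

As drawn, the dipole `[CH2-:9]/[N+:3](C)=[CH:1]/C#N` carries a cyano group on C1 and a methyl group on N3, while its methylene end C9 holds only hydrogens. N3 bears the formal positive charge and C9 the formal negative one. The partner is an alkene with the carbons C6 and C4. C4 is a bare methylene end, and C6 bears the one group that varies. That group is carbamoyl in `C=CC(N)=O` and methyl in `C=CC`. The drawn reaction, `C/[N+:3]([CH2-:9])=[CH:1]\C#N.NC(=O)[CH:6]=[CH2:4]>>C[N:3]1[CH2:9][CH2:4][C@@H:6](C(N)=O)[C@@H:1]1C#N`, has C1-C6 and C9-C4 as the bonds that form. C6-C4 and C1-N3 each drop to a single bond. The product `C[N:3]1[CH2:9][CH2:4][C@@H:6](C(N)=O)[C@@H:1]1C#N` holds a five-membered ring. The varied group stands directly on a reacting atom, C6, at one end of the forming bond C1-C6.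

The forecaster reasoned that the dipole would donate from its filled frontier orbital into the empty orbital of the alkene. The forecaster expected the carbamoyl group to lower that empty orbital and to stabilize the charge building on C6. A methyl group would raise that orbital and would give C6 no such stabilization. The forecaster expected the lower barrier for the carbamoyl member, and it guessed the size of the gap as well.

Barriers are counted from the separated molecules; unless something else is named they are given in electronic energy, in the gas phase, at ωB97M-V/def2-TZVP//B3LYP-D3(BJ)/def2-SVP. The blind forecast that the carbamoyl member would have the lower barrier holds: the barrier in electronic energy above the separated molecules at ωB97M-V/def2-TZVP//B3LYP-D3(BJ)/def2-SVP in the gas phase for the methyl member, 2.5 kcal/mol, is higher than that for the carbamoyl member, -5.7 kcal/mol. On the size of the gap, the blind forecast of 7.0 kcal/mol for the gap by which the carbamoyl member would lie below the other, both barriers taken in electronic energy above the separated molecules at ωB97M-V/def2-TZVP//B3LYP-D3(BJ)/def2-SVP in the gas phase, came out 1.2 kcal/mol too small, which counts as a hit. With the carbamoyl group on C6, the barrier in electronic energy above the separated molecules at ωB97M-V/def2-TZVP//B3LYP-D3(BJ)/def2-SVP in the gas phase of the carbamoyl member lies 8.2 kcal/mol below that of the methyl member. A second pair of barriers stands beside these: the barrier in electronic energy above the separated molecules at B3LYP-D3(BJ)/def2-SVP in the gas phase for the methyl member, -0.5 kcal/mol, is higher than that for the carbamoyl member, -9.1 kcal/mol.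

The transition state of the carbamoyl member is exo, with the carbamoyl C=O s-cis to the reacting C6-C4 double bond, and that of the methyl member is exo. The varied group stands on C6. The next bond to ask about is C1-C6. C1-C6 at the transition state of the carbamoyl member, 2.59 Å, is longer than that bond at the transition state of the methyl member, 2.49 Å. At the bond that joins the two methylene ends, C9-C4 at the transition state of the methyl member, 2.34 Å, and that bond at the transition state of the carbamoyl member, 2.34 Å, are about the same. Within the methyl member, C9-C4 at the transition state of the methyl member, 2.34 Å, is shorter than C1-C6, 2.49 Å. Within the carbamoyl member, C1-C6 at the transition state of the carbamoyl member, 2.59 Å, is longer than C9-C4, 2.34 Å.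

How far have the two forming bonds come at these points? The bond orders are of Wiberg's kind, in the IAO basis, at B3LYP-D3(BJ)/def2-SVP. The mean share of their change in bond order that the two forming bonds have made at the transition state of the carbamoyl member, 21%, is smaller than that at the transition state of the methyl member, 27%. In position along the path, the transition state is early in both members. The evenness of the two bonds is a separate question: the synchronicity at the transition state of the methyl member, 0.90, is larger than that at the transition state of the carbamoyl member, 0.76. Where the step ends, the reaction energy in electronic energy between the separate, relaxed molecules of the two sides at ωB97M-V/def2-TZVP//B3LYP-D3(BJ)/def2-SVP in the gas phase for the carbamoyl member, -66.3 kcal/mol, is lower than that for the methyl member, -65.2 kcal/mol.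

Which distance at the transition state goes with the barrier in this pair?

In this pair the lower barrier in electronic energy above the separated molecules at ωB97M-V/def2-TZVP//B3LYP-D3(BJ)/def2-SVP in the gas phase goes with the longer C1-C6 distance at the transition state.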